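`CC(=O)[CH:7]=[N+:3]=[N-:8].CS(=O)(=O)[C:2](C)=[CH2:1]`

Five atoms carry all the change in this step: C7, N3 and N8 of `CC(=O)[CH:7]=[N+:3]=[N-:8]`, and C1 and C2 of `CS(=O)(=O)[C:2](C)=[CH2:1]`. At the saddle point these reacting atoms form a ring of five, with the acetyl carbonyl group turned s-cis to the reacting C7-N3 double bond. What has to happen can be read from the structures. C7-C2 forms and N8-C1 forms, and with them the chain closes to `CC(=O)[C@H:7]1[N:3]=[N:8][CH2:1][C@:2]1(C)S(C)(=O)=O`. Inside that product C7-N3 drops to a single bond and C2-C1 drops to a single bond. C7 keeps its acetyl group; C2 keeps its methyl group and its methylsulfonyl group.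

A sceptic asks what a barrier for this step means until its conventions are named. Here they are: unless something else is named, an energy here is an electronic energy at B3LYP-D3(BJ)/def2-SVP in the gas phase, and a barrier is counted from the separated molecules. The saddle point and the minima on both sides were optimised at B3LYP-D3(BJ)/def2-SVP, and every other level is a single point on those structures.

How high is the saddle point at the level of its own geometries? The optimisation yields a barrier in electronic energy above the separated molecules at B3LYP-D3(BJ)/def2-SVP in the gas phase that comes to 6.7 kcal/mol. What do the other levels say of the same structures? One single-point evaluation returns a barrier in electronic energy above the separated molecules at M06-2X/6-31G(d)//B3LYP-D3(BJ)/def2-SVP in the gas phase that comes to 9.9 kcal/mol. Next comes a barrier in electronic energy above the separated molecules at ωB97M-V/def2-TZVP//B3LYP-D3(BJ)/def2-SVP in the gas phase that comes to 14.1 kcal/mol. The remaining level has a barrier in electronic energy above the separated molecules at ωB97X-D/6-311+G(d,p)//B3LYP-D3(BJ)/def2-SVP in the gas phase that comes to 14.1 kcal/mol.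

And what is released on closing the ring? The geometry's own level finds a reaction energy of -30.1 kcal/mol in electronic energy between the separate, relaxed molecules of the two sides at B3LYP-D3(BJ)/def2-SVP in the gas phase. Then there is a reaction energy of -35.9 kcal/mol in electronic energy between the separate, relaxed molecules of the two sides at M06-2X/6-31G(d)//B3LYP-D3(BJ)/def2-SVP in the gas phase. The computed value after that is a reaction energy of -31.9 kcal/mol in electronic energy between the separate, relaxed molecules of the two sides at ωB97M-V/def2-TZVP//B3LYP-D3(BJ)/def2-SVP in the gas phase. To close the set comes a reaction energy of -32.2 kcal/mol in electronic energy between the separate, relaxed molecules of the two sides at ωB97X-D/6-311+G(d,p)//B3LYP-D3(BJ)/def2-SVP in the gas phase.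

How far does each barrier stand from the one at the geometry's own level? In the same order of levels, going from B3LYP-D3(BJ)/def2-SVP to M06-2X/6-31G(d)//B3LYP-D3(BJ)/def2-SVP, in electronic energy in the gas phase, raises the barrier, counted from the separated molecules, by 3.2 kcal/mol. Likewise, going from B3LYP-D3(BJ)/def2-SVP to ωB97M-V/def2-TZVP//B3LYP-D3(BJ)/def2-SVP, in electronic energy in the gas phase, raises the barrier, counted from the separated molecules, by 7.3 kcal/mol. Finally, going from B3LYP-D3(BJ)/def2-SVP to ωB97X-D/6-311+G(d,p)//B3LYP-D3(BJ)/def2-SVP, in electronic energy in the gas phase, raises the barrier, counted from the separated molecules, by 7.4 kcal/mol.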